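A forecaster working blind had the structures of the reactants and the product, the list of bonds that change, and the level and medium of the calculation, and it had no number from that calculation. Partner A is `C[c:1]1[n:4][cH:3][cH:9][n:11][n:7]1`, which bears C1, C3, N4, N7, C9 and N11, and partner B is `[CH2:5]=[CH:2]C(=O)C(F)(F)F`, which bears C2 and C5. The ring of partner A has six members, three of them nitrogens, and a methyl group stands on C1. C1 and C9 lie opposite each other in that ring. In partner B, C5 is the terminal methylene carbon, and C2 bears a carbonyl group that carries a trifluoromethyl group. The new bonds C1-C5 and C9-C2 form, and the product is a bridged bicycle with C1 and C9 at the bridgeheads. These two atoms are joined through N4 and C3, through N7 and N11, and through C5 and C2. N4-C3 and N7-N11 are drawn as double bonds in the product.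

The forecaster reasoned that both partners were electron poor. Partner A should owe this to its three ring nitrogens, and partner B should owe it to the trifluoromethyl ketone. The forecaster concluded that neither partner could donate strongly to the other. It expected a barrier above that of a matched pair. Giving up the intact ring was expected to add to the cost. The forming bonds should differ in length at the transition state. The forecaster mistook C5, which is in fact the electrophilic β carbon of an enone, for the most nucleophilic site of partner B. It took C1, flanked by two nitrogens, for the most electrophilic carbon of partner A, probably wrongly, since that is more likely C3. From these premises the forecaster reasoned that the contact between C1 and C5 would lead, so C1-C5 should be the shorter forming bond. C9-C2 should stay longer, joining the less electrophilic ring carbon to the carbon that bears the ketone. The cost of the barrier and a product weakened by the lost ring should place the transition state near the middle of the path.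

Energies come next, and unless something else is named, an energy here is an electronic energy at ωB97M-V/def2-TZVP on geometries from B3LYP-D3(BJ)/def2-SVP in the gas phase, and a barrier is counted from the complex of the two partners. Which intermediates lie along the way? The path has a single stage. How high is the climb to the saddle point? The calculation gives a barrier of 23.4 kcal/mol in electronic energy above the complex of the two partners at ωB97M-V/def2-TZVP//B3LYP-D3(BJ)/def2-SVP in the gas phase. The blind forecast of 26.0 kcal/mol for the barrier in electronic energy above the complex of the two partners at ωB97M-V/def2-TZVP//B3LYP-D3(BJ)/def2-SVP in the gas phase came out 2.6 kcal/mol too high. For the step as a whole, the computed value is a reaction energy of -11.5 kcal/mol in electronic energy between the minima at the two ends of the path at ωB97M-V/def2-TZVP//B3LYP-D3(BJ)/def2-SVP in the gas phase. The frontier orbitals of the two separate partners come next: the gap from the HOMO of partner A to the LUMO of partner B at B3LYP-D3(BJ)/def2-SVP, 3.8 eV, is smaller than the gap from the HOMO of partner B to the LUMO of partner A at B3LYP-D3(BJ)/def2-SVP, 5.8 eV.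

How far apart are the reacting carbons at the saddle point? The optimised structure has C1-C5 measuring 2.03 Å at the transition state. The forecast of 2.15 Å for C1-C5 came out 0.12 Å too long, which counts as a hit. The other forming bond appears as C9-C2 measuring 2.20 Å. The forecast of 2.45 Å for C9-C2 came out 0.25 Å too long. The finished bonds stand at C1-C5 measuring 1.56 Å at the product end of the path and C9-C2 measuring 1.58 Å.

Bond orders describe the same structure in electronic terms, and by bond order is meant the Wiberg bond order in the IAO basis, by charge the IAO charge, at B3LYP-D3(BJ)/def2-SVP. The forming bonds have a C1-C5 bond order of 0.45 at the transition state and a C9-C2 bond order of 0.35. Around the ring of partner A stand a C1-N7 bond order of 1.16, an N11-C9 bond order of 1.24 and a C1-N4 bond order of 1.19. The remaining bonds on the list show an N7-N11 bond order of 1.65 and an N4-C3 bond order of 1.64, beside a C3-C9 bond order of 1.20 and a C5-C2 bond order of 1.40. The computed charges on the two molecules are a net charge of 0.01 e on partner A at the transition state and a net charge of -0.01 e on partner B at the transition state. How far have the forming bonds come? C1-C5 stands at 48% of its change in bond order at the transition state, and C9-C2 stands at 39% of its change in bond order. The two forming bonds have made 43% of their change in bond order on average, and the structure has a synchronicity of 0.89 at the transition state. The blind forecast that the transition state would be central holds: the saddle point is central.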